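Study notes, acyl shift along a conjugated chain. Start with the drawing: `C[C:3](=O)[O:1]/[CH:2]=[CH:9]\[CH:5]=[N:8]\c1ccccc1>>C[C:3](=O)[N:8](c1ccccc1)/[CH:5]=[CH:9]\[CH:2]=[O:1]`. On the left, the acetyl carbon C3 carries a methyl group and a carbonyl oxygen, and its third partner is O1. O1 sits on C2, which bears one hydrogen, and C2 is double-bonded to C9. C9 is joined by a single bond to C5, and C5 is double-bonded to N8. N8 carries the phenyl ring and has no acyl group yet. The acetyl group and the nitrogen stand at opposite ends of the chain O1, C2, C9, C5, N8. Reading the right side against the left: N8-C3 forms and O1-C3 breaks. C5-C9 rises to a double bond and C2-O1 rises to a double bond. N8-C5 drops to a single bond and C9-C2 drops to a single bond. The phenyl ring stays on N8 and the methyl group stays on C3. As drawn, from left to right, this step is a 1,5-shift of an acyl group from oxygen to nitrogen.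

What would one expect from these structures alone? The forecaster pictured a cyclic, concerted shift in which the nitrogen lone pair adds to C3 as the O1-C3 bond lengthens. It reasoned that the phenyl ring should lower the nucleophilicity of N8 somewhat and that the lone pair should still be free to attack. It judged O1 an excellent leaving partner, its departure paid for by the new carbonyl at C2. It expected a barrier typical of a concerted cyclic acyl transfer. The forecaster reasoned that an amide and a conjugated enal should be preferred over an enol ester and an imine. It expected the reaction to run clearly downhill.

Now the height of the saddle point. Unless something else is named, an energy here is an electronic energy at ωB97M-V/def2-TZVP on geometries from B3LYP-D3(BJ)/def2-SVP in the gas phase, and a barrier is counted from the reactant at its lowest located minimum. The step then has a barrier in electronic energy above the reactant at its lowest located minimum at ωB97M-V/def2-TZVP//B3LYP-D3(BJ)/def2-SVP in the gas phase that comes to 15.6 kcal/mol. On that climb, the blind forecast of 27.0 kcal/mol for the barrier in electronic energy above the reactant at its lowest located minimum at ωB97M-V/def2-TZVP//B3LYP-D3(BJ)/def2-SVP in the gas phase came out 11.4 kcal/mol too high.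

From where is that counted? The step also shows a barrier in electronic energy above the minimum at the reactant end of the path at ωB97M-V/def2-TZVP//B3LYP-D3(BJ)/def2-SVP in the gas phase that comes to 11.2 kcal/mol.

Next the level of theory, with the geometries left alone. With the saddle point and the minima on both sides kept as optimised at B3LYP-D3(BJ)/def2-SVP, the barrier in electronic energy above the reactant at its lowest located minimum in the gas phase comes to 12.9 kcal/mol at B3LYP-D3(BJ)/def2-SVP, 15.9 kcal/mol at M06-2X/6-311+G(d,p), 16.3 kcal/mol at M06-2X/6-31G(d), 12.1 kcal/mol at PBE0-D3(BJ)/def2-SVP and 15.6 kcal/mol at ωB97M-V/def2-TZVP. Taking the shifts one at a time, set against B3LYP-D3(BJ)/def2-SVP, M06-2X/6-311+G(d,p)//B3LYP-D3(BJ)/def2-SVP raises the barrier, counted from the reactant at its lowest located minimum, by 3.1 kcal/mol, both in electronic energy in the gas phase. Next, set against B3LYP-D3(BJ)/def2-SVP, M06-2X/6-31G(d)//B3LYP-D3(BJ)/def2-SVP raises the barrier, counted from the reactant at its lowest located minimum, by 3.4 kcal/mol, both in electronic energy in the gas phase. And set against B3LYP-D3(BJ)/def2-SVP, PBE0-D3(BJ)/def2-SVP//B3LYP-D3(BJ)/def2-SVP moves the barrier, counted from the reactant at its lowest located minimum, by 0.7 kcal/mol, which counts as about the same, both in electronic energy in the gas phase.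

Solvent comes last. For one of the two solvents, going from the gas phase to a conductor-like polarizable continuum model of acetonitrile at B3LYP-D3(BJ)/def2-SVP, in electronic energy, moves the barrier, counted from the reactant at its lowest located minimum, by 0.5 kcal/mol, which counts as about the same, and going from the gas phase to the SMD (solvation model based on density) continuum model of acetonitrile at B3LYP-D3(BJ)/def2-SVP, in electronic energy, moves the barrier, counted from the reactant at its lowest located minimum, by 0.6 kcal/mol, which counts as about the same. For the other, going from the gas phase to a conductor-like polarizable continuum model of toluene at B3LYP-D3(BJ)/def2-SVP, in electronic energy, moves the barrier, counted from the reactant at its lowest located minimum, by 0.2 kcal/mol, which counts as about the same, and going from the gas phase to the SMD (solvation model based on density) continuum model of toluene at B3LYP-D3(BJ)/def2-SVP, in electronic energy, moves the barrier, counted from the reactant at its lowest located minimum, by 0.7 kcal/mol, which counts as about the same.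

Where does the step lead? The step ends with a reaction energy of -3.8 kcal/mol in electronic energy between the minima at the two ends of the path at ωB97M-V/def2-TZVP//B3LYP-D3(BJ)/def2-SVP in the gas phase. A second figure is a reaction energy of -4.9 kcal/mol in electronic energy between the minima at the two ends of the path at B3LYP-D3(BJ)/def2-SVP in the gas phase. The separate molecules show a reaction energy of -1.8 kcal/mol in electronic energy between the separate, relaxed molecules of the two sides at ωB97M-V/def2-TZVP//B3LYP-D3(BJ)/def2-SVP in the gas phase. The blind forecast of -13.0 kcal/mol for the reaction energy in electronic energy between the separate, relaxed molecules of the two sides at ωB97M-V/def2-TZVP//B3LYP-D3(BJ)/def2-SVP in the gas phase came out 11.2 kcal/mol too low.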